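Here is the reaction as drawn, and I want you to read the atoms around the labels with me: `C1=C(\C(=O)[C@@H]2[C@@]3(O[C@]4(C/1=C[C@@H](C4)C)C([C@@H]3C)=O)CC(C)([C@H]2N(c1ccccc1)[C:1]([O:2][C:3](C)(C)[CH3:7])=[O:5])C)C>>c1ccccc1N([C:1]([OH:5])=[O:2])[C@@H]1C(C)(C[C@@]23[C@@H](C)C(=O)[C@]4(O3)C(=C[C@@H](C4)C)/C=C(/C)C(=O)[C@H]21)C.[C:3](C)(=[CH2:7])C`. Look at C1. It carries two oxygens, O5 as the carbonyl oxygen and O2 as the singly bonded one, and a nitrogen that also bears a phenyl ring and a carbon of the ring frame. What sits on O2? C3, which has no hydrogen and carries three methyl groups. C7 is the carbon of one of those methyl groups, and H7 is one of its hydrogens.

The drawing shows a loss of isobutene from a tert-butyl carbamate.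

So which bonds must change? O5-H7 forms, while O2-C3 and C7-H7 break. Three more bonds change as drawn. C1-O5 becomes a single bond, C1-O2 becomes double, and C3-C7 rises to a double bond. That leaves you with open questions. Where does H7 sit between C7 and O5 at the saddle? How stretched is O2-C3 there? And how high is the barrier for all this?

Take the lengths you can compare. The two bonds that break measure O2-C3 at 1.46 Å at the start of the path and C7-H7 at 1.09 Å at the path's start. The bond that forms measures O5-H7 at 0.98 Å at the path's end. Now the saddle point: the calculation has lengths of 1.37 Å for O5-H7 and 2.13 Å for O2-C3 and 1.27 Å for C7-H7 in the transition structure.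

What about the bonds themselves? A word on terms: Wiberg bond orders were computed with GFN2-xTB. Around H7 you find a bond order of 0.30 for O5-H7 at the transition state and a bond order of 0.53 for C7-H7. The bond to the tert-butyl carbon shows a bond order of 0.24 for O2-C3. Turn to C1, and you see a bond order of 1.34 for C1-O5 and a bond order of 1.39 for C1-O2. And the pair C3 and C7? There the computation returns a bond order of 1.35 for C3-C7.

Now for the energies. The origin of both geometries and energies is OrbMol v2, a neural network potential. The potential mimics ωB97M-V with def2-TZVPD. A small network taught on like steps at the potential's target DFT level adjusted the electronic energies and left the geometries unchanged. One note before the figures: the scale is gas-phase electronic energy, from the starting minimum. How high is the step, then? The calculation puts it at a 41.5 kcal/mol barrier. And where do the products lie? For them you have a 10.4 kcal/mol reaction energy between the minima at either end, the products staying together as one complex. The path was traced from one starting conformer. Zero-point energy is left out of the electronic energies, and a hydrogen moves in this step.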